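The forecaster could see the structures, the bonds that change, the level and the medium. It could see no number of the calculation. I start from the same place. Here is the reaction: `C[CH2:8][CH:6](C)[C:9](N)(N)[C:4](=O)O>>C[CH2:8][C:9](N)(N)[CH:6](C)[C:4](=O)O`.

I read the left side. C9 carries two amino groups and the carboxyl carbon C4. C6 carries a methyl group and the ethyl carbon C8. C6 and C9 stay bonded to each other on both sides. Two bonds form: C9-C8 and C6-C4. Two bonds break: C9-C4 and C6-C8. So C8 and C4 trade places.

The forecaster reasoned that two carbon-carbon bonds would have to loosen at once. It reasoned that the migrating carbons would pass through a five-coordinate geometry, which is mistaken for the carboxyl carbon C4, as bridging would make it only four-coordinate. It expected the bridging arrangement to be costly. It thought the two amino groups on C9 could lend some electron density. It thought the carboxyl group at C4 could accept some negative charge. The forecaster expected this push-pull to lower the barrier a little. It expected no strongly delocalized transition state to help. The forecaster inferred one figure for the barrier from all this.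

It judged that the two ends would be nearly balanced. It judged that neither arrangement would be clearly favoured. The transition state should therefore sit near the midpoint of the path.

The forecaster expected both partial bonds of C8 to be long. It reasoned that C9 should attract C8 a little more strongly. So C6-C8 should come out slightly longer than C9-C8.

Now I go to the calculation. Unless something else is named, an energy here is an electronic energy at ωB97M-V/def2-TZVP on geometries from B3LYP-D3(BJ)/def2-SVP in the gas phase, and a barrier is counted from the minimum at the reactant end of the path.

How high is the step? The calculation gives a 99.2 kcal/mol barrier in electronic energy above the minimum at the reactant end of the path at ωB97M-V/def2-TZVP//B3LYP-D3(BJ)/def2-SVP in the gas phase. The blind forecast of 70.0 kcal/mol for the barrier in electronic energy above the minimum at the reactant end of the path at ωB97M-V/def2-TZVP//B3LYP-D3(BJ)/def2-SVP in the gas phase came out 29.2 kcal/mol too low.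

Then the other end of the path. Next comes a reaction energy of -2.8 kcal/mol in electronic energy between the minima at the two ends of the path at ωB97M-V/def2-TZVP//B3LYP-D3(BJ)/def2-SVP in the gas phase.

Now the saddle point itself. It shows a single imaginary frequency of 624i cm-1. The reacting atoms form a ring of four atoms there. Which bonds carry that mode? C6-C4 makes up 44% of the stretching of the four forming and breaking bonds in the imaginary mode. C6-C8 makes up 44% of the stretching of the four forming and breaking bonds in the imaginary mode. C9-C8 makes up 10% of the stretching of the four forming and breaking bonds in the imaginary mode, and C9-C4 makes up 2% of the stretching of the four forming and breaking bonds in the imaginary mode.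

Now the ethyl carbon C8. The bond C6-C8 breaks. For this bond I find C6-C8 at 1.54 Å at the reactant end of the path, then C6-C8 at 2.20 Å at the transition state. The forecast of 2.18 Å for C6-C8 came out 0.02 Å too short, which counts as a hit.

The bond C9-C8 forms. The optimised structures have C9-C8 at 1.56 Å at the product end of the path, then C9-C8 at 2.35 Å at the transition state. The forecast of 2.12 Å for C9-C8 came out 0.23 Å too short. The guess that C6-C8 would be slightly longer than C9-C8 at the transition state did not hold.

Now the carboxyl carbon C4. The bond C9-C4 breaks and the bond C6-C4 forms. The computed values include C9-C4 at 1.55 Å at the reactant end of the path and C6-C4 at 1.52 Å at the product end of the path. C6-C4 at the transition state, 2.27 Å, is shorter than C9-C4, 2.74 Å.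

How far has each bond come? The bond orders are of Wiberg's kind, in the IAO basis and the charges are IAO charges, at B3LYP-D3(BJ)/def2-SVP. In the breaking pair, the bond order of C9-C4 at the transition state, 0.00, is smaller than that of C6-C8, 0.35. In the forming pair, the bond order of C9-C8 at the transition state, 0.20, is smaller than that of C6-C4, 0.30.

Now the charges on the two migrating carbons. For the ethyl carbon I set C8 with a charge of -0.23 e at the reactant end of the path beside C8 with a charge of -0.37 e at the transition state. For the carboxyl carbon I set C4 with a charge of 0.48 e at the reactant end of the path beside C4 with a charge of 0.17 e at the transition state.

Now the progress, bond by bond. C9-C4 has covered 101% of the way to its product bond order. C6-C8 has covered 65% of the way to its product bond order. C6-C4 has covered 31% of the way to its product bond order. C9-C8 has covered 20% of the way to its product bond order. Over all four, the four forming and breaking bonds have made 54% of their change in bond order on average. The step has a synchronicity of 0.65 at the transition state. The blind forecast that the transition state would be central holds: the transition state is central.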